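`COC(=O)[CH:4]=[N+:5]=[N-:7].C/[CH:8]=[CH:3]/C=O`

The bonds change within a ring of five atoms at the saddle point: C4, N5 and N7 of the diazo compound, C8 and C3 of the alkene. The diazo ester `COC(=O)[CH:4]=[N+:5]=[N-:7]` carries the ester group on C4, a formal positive charge on N5 and a formal negative charge on the terminal N7. The enal `C/[CH:8]=[CH:3]/C=O` carries a methyl group on C8 and the aldehyde group on C3. Two bonds form, C4-C3 and N7-C8, and they join the two ends of the three-atom unit to the two alkene carbons. In the same step C4-N5 drops to a single bond and C3-C8 drops to a single bond. The product `COC(=O)[C@@H:4]1[N:5]=[N:7][C@@H:8](C)[C@@H:3]1C=O` is drawn with no formal charges, with a double bond between the two nitrogen atoms, and with three stereocentres at C4, C8 and C3.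

The saddle point and the minima on both sides were optimised at B3LYP-D3(BJ)/def2-SVP in the gas phase; every other level enters as a single point on those geometries. Three questions are open. How high is the barrier at the level of the optimisation? By how much does the number differ when the energies are evaluated at another level? What is the share of the dispersion term in the barrier? One convention comes before any energy: unless something else is named, an energy here is an electronic energy at B3LYP-D3(BJ)/def2-SVP in the gas phase, and a barrier is counted from the separated molecules.

The shifts come before the barriers themselves. The level closest in name to that of the optimisation is the same one with its dispersion term left out, and at B3LYP-D3(BJ)/def2-SVP, in electronic energy, the D3(BJ) dispersion term lowers the barrier, counted from the separated molecules, by 9.1 kcal/mol. The next level keeps the basis set and has a different functional: going from B3LYP-D3(BJ)/def2-SVP to ωB97X-D/def2-SVP//B3LYP-D3(BJ)/def2-SVP, in electronic energy in the gas phase, raises the barrier, counted from the separated molecules, by 3.5 kcal/mol. At the last level both the functional and the basis set are different, and going from B3LYP-D3(BJ)/def2-SVP to ωB97M-V/def2-TZVP//B3LYP-D3(BJ)/def2-SVP, in electronic energy in the gas phase, raises the barrier, counted from the separated molecules, by 4.6 kcal/mol.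

Now the barriers, in the same order of levels. The optimisation itself yields a barrier of 14.3 kcal/mol in electronic energy above the separated molecules at B3LYP-D3(BJ)/def2-SVP in the gas phase. With the dispersion term left out, the single points give a barrier of 23.4 kcal/mol in electronic energy above the separated molecules at B3LYP/def2-SVP//B3LYP-D3(BJ)/def2-SVP in the gas phase. The second single-point evaluation leads to a barrier of 17.8 kcal/mol in electronic energy above the separated molecules at ωB97X-D/def2-SVP//B3LYP-D3(BJ)/def2-SVP in the gas phase. The third puts the same saddle point at a barrier of 18.8 kcal/mol in electronic energy above the separated molecules at ωB97M-V/def2-TZVP//B3LYP-D3(BJ)/def2-SVP in the gas phase.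

The reaction energies take the same order. For the ring closure the calculation finds a -21.2 kcal/mol reaction energy in electronic energy between the separate, relaxed molecules of the two sides at B3LYP-D3(BJ)/def2-SVP in the gas phase. The value obtained with the dispersion term left out is a -13.4 kcal/mol reaction energy in electronic energy between the separate, relaxed molecules of the two sides at B3LYP/def2-SVP//B3LYP-D3(BJ)/def2-SVP in the gas phase. Next comes a -28.2 kcal/mol reaction energy in electronic energy between the separate, relaxed molecules of the two sides at ωB97X-D/def2-SVP//B3LYP-D3(BJ)/def2-SVP in the gas phase. The series closes with a -26.9 kcal/mol reaction energy in electronic energy between the separate, relaxed molecules of the two sides at ωB97M-V/def2-TZVP//B3LYP-D3(BJ)/def2-SVP in the gas phase.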